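Let us begin at the reactant end of the path, where you have two separate molecules in front of you and every bond is still as drawn. Take `C/[CH:2]=[N+:3](/C)[O-:7]`. C2 is joined to N3 by a double bond, N3 carries the positive formal charge, and O7, bonded only to N3, carries the negative one. C2 bears a methyl group and one hydrogen, and N3 bears a second methyl group. Now take `C1COC(C[C:8]#[CH:6])O1`. C8 and C6 share a triple bond at the end of the chain, and C6 bears one hydrogen. C8 bears a methylene group. That methylene group leads on to a ring of five atoms, two of them oxygens, and you will find that ring unchanged on the other side of the arrow.

Write the two molecules side by side and the whole change reads `C/[CH:2]=[N+:3](/C)[O-:7].C1COC(C[C:8]#[CH:6])O1>>C[C@H:2]1[N:3](C)[O:7][CH:6]=[C:8]1CC1OCCO1`. As drawn, from left to right, this step is a 1,3-dipolar cycloaddition of a nitrone to an alkyne. Now read the arrow with me, atom by atom. C2-C8 is a new bond, and O7-C6 is a new bond: two bonds form. C2-N3 drops to a single bond. C8-C6 is a triple bond on the left and a double bond on the right. C2, N3, O7, C6 and C8 are now linked in one ring, and you can trace it in `C[C@@H:2]1[C:8](CC2OCCO2)=[CH:6][O:7][N:3]1C`. C2 still bears its methyl group and its hydrogen, N3 still bears its methyl group, and both formal charges are gone.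

Keep your eye on C2, C8, O7 and C6 from here on. Bear in mind that unless something else is named, barriers are counted from the complex of the two partners and given in electronic energy, in the gas phase, at B3LYP-D3(BJ)/def2-SVP. Bear in mind also that bond orders are Wiberg bond orders in the IAO basis. Look in the calculation at the pairs C2 with C8 and O7 with C6: at 1% of the stretch of the path in which the bonds change, the electronic energy at B3LYP-D3(BJ)/def2-SVP in the gas phase is 9.8 kcal/mol above the complex of the two partners, with C2-C8 at 2.68 Å (bond order 0.05), O7-C6 at 2.45 Å (0.07).

Where does the transition state lie? 39% of the stretch of the path in which the bonds change lies before the transition state. How far have the two forming bonds come there? The two forming bonds have made 31% of their change in bond order at the transition state, on average: by that measure (under 40% early, over 60% late) it is early; where it lies on the way, in per cent of the stretch, is another measure. How high is that transition state? The computed climb comes out as an 18.2 kcal/mol barrier above the complex of the two partners, in electronic energy at B3LYP-D3(BJ)/def2-SVP in the gas phase. Beside it stands a 21.6 kcal/mol barrier above the complex of the two partners, in electronic energy at ωB97M-V/def2-TZVP//B3LYP-D3(BJ)/def2-SVP in the gas phase. The path runs in one stage.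

And on the other side of the transition state, how do C2-C8 and O7-C6 stand? At 99% of the stretch of the path in which the bonds change, the electronic energy at B3LYP-D3(BJ)/def2-SVP in the gas phase is 30.4 kcal/mol below the complex of the two partners, with C2-C8 at 1.57 Å (bond order 0.94), O7-C6 at 1.46 Å (0.99). The path goes on beyond the point at 99% of that stretch: the energy there is still 10.1 kcal/mol above the minimum at the product end of the path. Over the whole step, the calculation gives a reaction energy that comes to -40.5 kcal/mol between the minima at the two ends of the path, in electronic energy at B3LYP-D3(BJ)/def2-SVP in the gas phase.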